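`N#Cc1cccc(-[n:2]2[n:8][n:7][c:3](-c3ccccc3)[n:1]2)c1`

Take a look at the ring with me. It has five atoms, running N2, N8, N7, C3, N1 around it. N2 carries a phenyl ring with a cyano group in the meta position, and C3 carries a plain phenyl group. N7 and N8 sit next to each other and bear no substituent, and N1 lies between N2 and C3. Here is the step as drawn: `N#Cc1cccc(-[n:2]2[n:8][n:7][c:3](-c3ccccc3)[n:1]2)c1>>N#Cc1cccc([N-:2][N+:1]#[C:3]c2ccccc2)c1.[N:8]#[N:7]`. The step drawn here, read from left to right, is a loss of dinitrogen from a 2,5-disubstituted tetrazole to a nitrile imine. You can read the bonds straight off the drawing: C3-N7 breaks and N2-N8 breaks, so two bonds of the ring go, and N7 and N8 leave as dinitrogen. On the right, N1 is joined to C3 by a triple bond, with a positive charge on N1 and a negative charge on N2.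

What should you expect from the structures alone? The forecaster reasoned that opening this ring would cost two ring bonds. The forecaster argued that the new triple bond between N7 and N8 and the nitrile-like link of N1 and C3 would repay that cost only in part. The forecaster concluded that the step should be uphill and that the barrier should be set by that cost. The transition state should come late. The forecaster pictured both ring bonds stretched at that point and the dinitrogen nearly formed. The forecaster argued that N2-N8 should break ahead of C3-N7 because a nitrogen-nitrogen single bond should be the weaker of the two. The forecaster pictured no intermediate, so the path should run in one stage.

Now to the path itself. What follows is electronic energy at B3LYP-D3(BJ)/def2-SVP in the gas phase wherever nothing else is named, with each barrier counted from the minimum at the reactant end of the path. By bond order is meant the Wiberg bond order in the IAO basis, by charge the IAO charge. Keep your eye on C3-N7 and N2-N8: at 50% of the stretch of the path in which the bonds change the electronic energy at B3LYP-D3(BJ)/def2-SVP in the gas phase is 34.4 kcal/mol above the minimum at the reactant end of the path, with C3-N7 at 1.59 Å (bond order 0.80), N2-N8 at 2.15 Å (0.39).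

How high is the top of the climb? The calculation arrives at a barrier of 36.8 kcal/mol in electronic energy above the minimum at the reactant end of the path at B3LYP-D3(BJ)/def2-SVP in the gas phase. Beside it stands a barrier of 45.0 kcal/mol in electronic energy above the minimum at the reactant end of the path at ωB97M-V/def2-TZVP//B3LYP-D3(BJ)/def2-SVP in the gas phase. For the height, the blind forecast of 41.0 kcal/mol for the barrier in electronic energy above the minimum at the reactant end of the path at B3LYP-D3(BJ)/def2-SVP in the gas phase lies 4.2 kcal/mol over the calculated value.

Where on the path does the top lie? The transition state comes at 60% of the stretch of the path in which the bonds change. The blind forecast that the transition state would be late holds: judged by how far the bond changes have come, the transition state is late.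

Do N2-N8 and C3-N7 change in step or one after the other? The forecast that N2-N8 would change before C3-N7 along the path holds: along the path C3-N7 lags behind N2-N8. Take each bond by itself: N2-N8 is half changed at 28% of the stretch of the path in which the bonds change, and C3-N7 is half changed at 55% of that stretch.

Now cross the saddle point. Look again at C3-N7 and N2-N8: at 76% of the stretch of the path in which the bonds change the electronic energy at B3LYP-D3(BJ)/def2-SVP in the gas phase is 32.4 kcal/mol above the minimum at the reactant end of the path, with C3-N7 at 2.09 Å (bond order 0.22), N2-N8 at 2.35 Å (0.15). At 76% of that stretch the path is not yet at its end: the energy there lies 16.7 kcal/mol above the minimum at the product end of the path. The whole step carries a reaction energy of 15.7 kcal/mol in electronic energy between the minima at the two ends of the path at B3LYP-D3(BJ)/def2-SVP in the gas phase.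

And the shape of the path? The blind forecast that the path would run in one stage holds: the path has a single stage.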